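`N#Cc1ccc(-[n:4]2[n:7][n:2][c:5](-c3ccccc3)[n:9]2)cc1`

An aryl group stands on N4 and a phenyl group on C5, and the aryl group carries a cyano group para to the point of attachment: `N#Cc1ccc(-[n:4]2[n:7][n:2][c:5](-c3ccccc3)[n:9]2)cc1>>N#Cc1ccc([N-:4][N+:9]#[C:5]c2ccccc2)cc1.[N:7]#[N:2]`. As drawn, from left to right, this step is a loss of dinitrogen from a 2-substituted tetrazole to a nitrile imine. The reactant holds a five-membered ring of four nitrogen atoms and one carbon atom; reading round the ring gives N4, N7, N2, C5, N9. N7, N2 and N9 carry no substituent. Two bonds of that ring break, C5-N2 and N4-N7, and no bond forms between atoms that were unbonded in the reactant. Each breaking bond joins a substituted ring atom to an unsubstituted nitrogen atom. N7 and N2 are neighbours in the ring, and they make up the product `[N:7]#[N:2]`, in which N7-N2 is drawn as a triple bond. The other product, `N#Cc1ccc([N-:4][N+:9]#[C:5]c2ccccc2)cc1`, is an open chain that runs from the aryl group through N4, N9 and C5 to the phenyl group. In this chain C5-N9 is drawn as a triple bond, N4 bears a formal negative charge and N9 a formal positive charge. C5 has three ring or substituent neighbours in the reactant and two in the chain, N9 and the attached carbon of the phenyl group. Every structure stays as optimised in the gas phase; a solvent model changes the energy alone; barriers are told in electronic energy, at B3LYP-D3(BJ)/def2-SVP; as its zero a barrier has the reactant at its lowest located minimum. This step has a barrier of 36.3 kcal/mol in the gas phase and one of 36.9 kcal/mol in a conductor-like polarizable continuum model of toluene, a shift of +0.6 kcal/mol with the change of medium. Among the steps counted for the class, 274 in all, the median of the shifts is +1.7 kcal/mol, and +0.6 kcal/mol to +2.0 kcal/mol is the span of eight in ten; this step, itself counted, lies at the lower edge of that span. With a further step of the class in view, its barrier in the gas phase plus 1.7 kcal/mol stands for the one in the conductor-like model of toluene, in most cases within 1.1 kcal/mol, the farthest that the span runs from its median; the margin takes up the spread of the shift: how near a continuum model comes to a real solvent is another matter; with 1.1 kcal/mol of margin on 1.7 kcal/mol, eight cases of ten share the sign of the shift, while its size runs from +0.6 kcal/mol to +2.0 kcal/mol. Worked through for this step, 36.3 kcal/mol plus 1.7 kcal/mol equals 38.0 kcal/mol; the calculation in the conductor-like model of toluene gives 36.9 kcal/mol, a distance of 1.1 kcal/mol, inside the margin; the barrier in the gas phase, left as it is, lies 0.6 kcal/mol from the value computed in the conductor-like model of toluene: nearer than the rule's estimate.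

How often such an estimate holds was counted on some computed cases of the class; for further cases it may hold less often.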